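Look at the two molecules as drawn before anything else. The azide `CC[N:2]=[N+:7]=[N-:8]` carries an ethyl group on N2, and N8 is its free end. The alkyne `COB(OC)[C:5]#[CH:6]` carries a boron atom with two methoxy groups on C5, while C6 bears only a hydrogen. Which bonds must appear? N2-C5 forms and N8-C6 forms, and the five-membered ring of `CC[n:2]1[n:7][n:8][cH:6][c:5]1B(OC)OC` is the result, with the boron group on the carbon next to the ethyl-bearing nitrogen.

What would you expect from the structures alone? The forecaster reasoned that the empty orbital on boron should make this alkyne a better acceptor toward the azide than a plain terminal alkyne. It reasoned that the two methoxy groups would partly quench that effect. The forecaster thought that bending the azide would still cost energy, so the barrier should lie somewhat below that of an unactivated alkyne. For the reaction energy, the forecaster argued that trading two pi bonds for two sigma bonds in a triazole ring should release a great deal of energy, and that the boron group should change this hardly at all.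

Now you need a convention: what follows is electronic energy at ωB97M-V/def2-TZVP on geometries from B3LYP-D3(BJ)/def2-SVP in the gas phase wherever nothing else is named, with each barrier counted from the complex of the two partners. The saddle point then stands at a barrier in electronic energy above the complex of the two partners at ωB97M-V/def2-TZVP//B3LYP-D3(BJ)/def2-SVP in the gas phase that comes to 22.8 kcal/mol. On the height of the climb, the blind forecast of 18.5 kcal/mol for the barrier in electronic energy above the complex of the two partners at ωB97M-V/def2-TZVP//B3LYP-D3(BJ)/def2-SVP in the gas phase lies 4.3 kcal/mol under the calculated value. The two ends of the path are separated by a -67.1 kcal/mol reaction energy in electronic energy between the minima at the two ends of the path at ωB97M-V/def2-TZVP//B3LYP-D3(BJ)/def2-SVP in the gas phase. The blind forecast of -56.0 kcal/mol for the reaction energy in electronic energy between the minima at the two ends of the path at ωB97M-V/def2-TZVP//B3LYP-D3(BJ)/def2-SVP in the gas phase lies 11.1 kcal/mol over the calculated value.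

What happens to the same saddle point when you change the kind of energy? To begin with, going from electronic energy to electronic energy with zero-point energy at B3LYP-D3(BJ)/def2-SVP in the gas phase moves the barrier, counted from the complex of the two partners, by 0.0 kcal/mol, which counts as about the same. The enthalpy of activation is the difference in enthalpy between the saddle point and the starting minimum, thermal terms included. For this step, going from electronic energy to enthalpy at B3LYP-D3(BJ)/def2-SVP in the gas phase moves the barrier, counted from the complex of the two partners, by 1.0 kcal/mol, which counts as about the same. With the harmonic free energy, going from electronic energy to free energy (harmonic, 1 atm) at B3LYP-D3(BJ)/def2-SVP in the gas phase raises the barrier, counted from the complex of the two partners, by 1.9 kcal/mol. Treat the low modes differently, and going from electronic energy to free energy (low modes after Grimme, 1 atm) at B3LYP-D3(BJ)/def2-SVP in the gas phase raises the barrier, counted from the complex of the two partners, by 1.3 kcal/mol. At the other standard state you find a barrier in free energy (harmonic, 1 M) above the complex of the two partners at ωB97M-V/def2-TZVP//B3LYP-D3(BJ)/def2-SVP in the gas phase that comes to 24.7 kcal/mol.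

And the other levels, on the same geometries? Side by side, with the saddle point and the minima on both sides kept as optimised at B3LYP-D3(BJ)/def2-SVP, the barrier in electronic energy above the complex of the two partners in the gas phase comes to 18.0 kcal/mol at B3LYP-D3(BJ)/def2-SVP, 20.2 kcal/mol at B3LYP-D3(BJ)/def2-TZVP, 18.6 kcal/mol at PBE0-D3(BJ)/def2-TZVP, 21.6 kcal/mol at ωB97X-D/def2-SVP and 22.8 kcal/mol at ωB97M-V/def2-TZVP. Against the geometry's own level, in electronic energy in the gas phase, the change from B3LYP-D3(BJ)/def2-SVP to ωB97X-D/def2-SVP//B3LYP-D3(BJ)/def2-SVP raises the barrier, counted from the complex of the two partners, by 3.6 kcal/mol. Solvent models come at the end: going from the gas phase to the SMD (solvation model based on density) continuum model of acetonitrile at B3LYP-D3(BJ)/def2-SVP, in electronic energy, moves the barrier, counted from the complex of the two partners, by 0.5 kcal/mol, which counts as about the same, and going from the gas phase to the SMD (solvation model based on density) continuum model of toluene at B3LYP-D3(BJ)/def2-SVP, in electronic energy, moves the barrier, counted from the complex of the two partners, by 0.2 kcal/mol, which counts as about the same.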